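I start with what hangs on the atoms that have to react in `O=[N+]([O-])c1ccc([C:4]#[N+:7][O-:6])cc1.COC(=O)[C:9]#[C:3]C(F)(F)F>>COC(=O)[c:9]1[o:6][n:7][c:4](-c2ccc([N+](=O)[O-])cc2)[c:3]1C(F)(F)F`.

As drawn, from left to right, this step is a 1,3-dipolar cycloaddition of a nitrile oxide to an alkyne.

On the left stand two molecules. One of them, `O=[N+]([O-])c1ccc([C:4]#[N+:7][O-:6])cc1`, is a benzene ring with two groups para to each other: a nitro group and the nitrile oxide unit, whose carbon C4 is bonded directly to the ring. In that unit C4 is triple-bonded to N7, N7 carries a positive formal charge, and O6 at the end carries a negative one. The other molecule, `COC(=O)[C:9]#[C:3]C(F)(F)F`, is a short alkyne with a different group on each end. C9 bears a methyl ester, attached through the ester's carbonyl carbon, and C3 bears a trifluoromethyl group. Neither alkyne carbon has a hydrogen. On the right stands one molecule, `COC(=O)[c:9]1[o:6][n:7][c:4](-c2ccc([N+](=O)[O-])cc2)[c:3]1C(F)(F)F`, with a five-membered ring of three carbons, one nitrogen and one oxygen. Two bonds are new. C4-C3 joins the nitrile oxide carbon to the alkyne carbon that bears the trifluoromethyl group, and O6-C9 joins the oxygen to the alkyne carbon that bears the ester. C4-N7 is drawn triple on the left and double on the right. C3-C9 is likewise drawn triple on the left and double on the right. N7 and O6 carry no formal charge on the right.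

Both levels are run on one set of geometries, from B3LYP-D3(BJ)/def2-SVP; all energies are electronic energies in the gas phase; reaction energies are differences between the separate, relaxed molecules of the two sides.

This step's reaction energy is -83.2 kcal/mol at M06-2X/def2-TZVP and -88.2 kcal/mol at ωB97M-V/def2-TZVP: a shift of -5.0 kcal/mol.

Within the class, over 231 counted steps, the median shift is -4.8 kcal/mol and eight of ten fall between -5.4 kcal/mol and -3.9 kcal/mol; this step is among those counted and lies inside that span.

For a further step of this class, the class's rule gives that step's reaction energy at ωB97M-V/def2-TZVP as the one at M06-2X/def2-TZVP less 4.8 kcal/mol; 0.9 kcal/mol is the margin, that span's farthest reach from its median; the margin is on the shift between the two levels alone, not on how accurate either level is.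

For this step the rule yields -83.2 kcal/mol less 4.8 kcal/mol, that is -88.0 kcal/mol; the value computed at ωB97M-V/def2-TZVP is -88.2 kcal/mol, a gap of 0.2 kcal/mol, inside the margin.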